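The bonds to make and break all stand in the drawing `CC[C:5](CC(F)F)([CH2:2]C)[S@:7](C)=[O:4]>>CC/[C:5](CC(F)F)=[CH:2]/C.C[S:7][OH:4]`: H2-O4 forms, H2-C2 breaks and C5-S7 breaks. On the left, S7 carries a methyl group and O4, and S7 is bonded to C5. That carbon also bears an ethyl group, a difluoroethyl group and C2, and C2 holds a methyl group and H2. On the right, C2-C5 rises to a double bond, S7-O4 drops to a single bond, and one molecule has become two: the alkene and a small fragment in which S7 carries the methyl group and O4, with the former H2 now on O4. The step drawn here, read from left to right, is a sulfoxide syn elimination.

The saddle point and the minima on both sides were optimised at B3LYP-D3(BJ)/def2-SVP, and every other level here is a single point on those geometries. When I read a barrier in a paper, I look for the level beside it. So, for this step, how high is the barrier? What does each of the other levels give on the same structures? And how far does each one stand from the number at the geometry's own level?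

Unless something else is named, an energy here is an electronic energy at B3LYP-D3(BJ)/def2-SVP in the gas phase and a barrier is counted from the reactant at its lowest located minimum. The starting figure for the step is a barrier of 21.7 kcal/mol at B3LYP-D3(BJ)/def2-SVP in the gas phase, in electronic energy, above the reactant at its lowest located minimum. Staying in the same family of levels, one single point gives a barrier of 20.6 kcal/mol at B3LYP/def2-SVP//B3LYP-D3(BJ)/def2-SVP in the gas phase, in electronic energy, above the reactant at its lowest located minimum. A change of basis set within that family gives a barrier of 23.4 kcal/mol at B3LYP/6-31G(d)//B3LYP-D3(BJ)/def2-SVP in the gas phase, in electronic energy, above the reactant at its lowest located minimum. The next single point uses another functional and gives a barrier of 24.3 kcal/mol at PBE0-D3(BJ)/def2-SVP//B3LYP-D3(BJ)/def2-SVP in the gas phase, in electronic energy, above the reactant at its lowest located minimum. The final pair of levels carries one name with two basis sets: the first gives a barrier of 27.1 kcal/mol at ωB97X-D/def2-SVP//B3LYP-D3(BJ)/def2-SVP in the gas phase, in electronic energy, above the reactant at its lowest located minimum, and the second gives a barrier of 28.1 kcal/mol at ωB97X-D/6-311+G(d,p)//B3LYP-D3(BJ)/def2-SVP in the gas phase, in electronic energy, above the reactant at its lowest located minimum.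

Now the balance of the step, from the sulfoxide to the alkene and the small sulfur fragment. The geometry's own level brings a reaction energy of 9.8 kcal/mol at B3LYP-D3(BJ)/def2-SVP in the gas phase, in electronic energy, between the separate, relaxed molecules of the two sides. In the same order as before, the next two single points give a reaction energy of -1.1 kcal/mol at B3LYP/def2-SVP//B3LYP-D3(BJ)/def2-SVP in the gas phase, in electronic energy, between the separate, relaxed molecules of the two sides and a reaction energy of 1.5 kcal/mol at B3LYP/6-31G(d)//B3LYP-D3(BJ)/def2-SVP in the gas phase, in electronic energy, between the separate, relaxed molecules of the two sides. The single point after them gives a reaction energy of 13.7 kcal/mol at PBE0-D3(BJ)/def2-SVP//B3LYP-D3(BJ)/def2-SVP in the gas phase, in electronic energy, between the separate, relaxed molecules of the two sides. The final pair gives a reaction energy of 9.5 kcal/mol at ωB97X-D/def2-SVP//B3LYP-D3(BJ)/def2-SVP in the gas phase, in electronic energy, between the separate, relaxed molecules of the two sides and a reaction energy of 7.4 kcal/mol at ωB97X-D/6-311+G(d,p)//B3LYP-D3(BJ)/def2-SVP in the gas phase, in electronic energy, between the separate, relaxed molecules of the two sides.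

That leaves the distance of each barrier from the starting figure, level by level, in the same order. Set against B3LYP-D3(BJ)/def2-SVP, B3LYP/def2-SVP//B3LYP-D3(BJ)/def2-SVP lowers the barrier, counted from the reactant at its lowest located minimum, by 1.1 kcal/mol; both barriers are in electronic energy in the gas phase. For the change of basis set in that family, set against B3LYP-D3(BJ)/def2-SVP, B3LYP/6-31G(d)//B3LYP-D3(BJ)/def2-SVP raises the barrier, counted from the reactant at its lowest located minimum, by 1.7 kcal/mol (this shift includes the effect of dropping the dispersion correction); both barriers are in electronic energy in the gas phase. For the next single point, set against B3LYP-D3(BJ)/def2-SVP, PBE0-D3(BJ)/def2-SVP//B3LYP-D3(BJ)/def2-SVP raises the barrier, counted from the reactant at its lowest located minimum, by 2.6 kcal/mol; both barriers are in electronic energy in the gas phase. For the first of the final pair, set against B3LYP-D3(BJ)/def2-SVP, ωB97X-D/def2-SVP//B3LYP-D3(BJ)/def2-SVP raises the barrier, counted from the reactant at its lowest located minimum, by 5.4 kcal/mol; both barriers are in electronic energy in the gas phase. For the second, set against B3LYP-D3(BJ)/def2-SVP, ωB97X-D/6-311+G(d,p)//B3LYP-D3(BJ)/def2-SVP raises the barrier, counted from the reactant at its lowest located minimum, by 6.4 kcal/mol; both barriers are in electronic energy in the gas phase.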